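Question: in the reaction `CC[N:3]=[N+:9]=[N-:2].C[C:1](C)=[CH2:5]>>CC[N:3]1[N:9]=[N:2][CH2:5][C:1]1(C)C`, is it the central nitrogen of the azide group whose charge changes most on the way to the transition state?

Answer. Ethyl azide, `CC[N:3]=[N+:9]=[N-:2]`, meets the alkene `C[C:1](C)=[CH2:5]`, whose double bond joins a methylene end to a carbon with two methyl groups. The product `CC[N:3]1[N:9]=[N:2][CH2:5][C:1]1(C)C` holds a ring of five atoms. Two bonds form, N3-C1 and N2-C5, and none breaks.

For the azide and the alkene, at the reactant end of the path the two partners lie side by side in one complex.

Reactant end of the path, transition state, product end: in that order, the labelled atoms' IAO charges, at B3LYP-D3(BJ)/def2-SVP, in e: N3 -0.30, -0.23, -0.11; N9 0.33, 0.17, -0.04; N2 -0.20, -0.18, -0.21; C1 0.05, 0.08, 0.11; C5 -0.33, -0.31, -0.17.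

N9 is the central nitrogen of the azide group, drawn with a formal positive charge between the nitrogen that bears the ethyl group and the terminal nitrogen; among the labelled atoms N9 has become more negative by 0.16 e on the way to the transition state, more than any other. Of the whole shift in charge on the labelled atoms the larger part lies after the transition state.

Once more in the order reactant end of the path, transition state, product end, the bonds that change have these Wiberg orders (IAO basis, at B3LYP-D3(BJ)/def2-SVP): N3-C1 0.00, 0.28, 0.94; N2-C5 0.00, 0.38, 1.00; N3-N9 1.54, 1.44, 1.18; C1-C5 1.91, 1.52, 0.97; N9-N2 2.30, 2.05, 1.78.

Over the bonds that form or break (N3-C1 and N2-C5), and not over those that only change their order, the synchronicity at the transition state comes to 0.88; at 1 all of them would have gone through the same share of their change in bond order. N2-C5 joins the terminal nitrogen of the azide group to the methylene end of the alkene, and the transition state has a single imaginary frequency of 382i cm-1; of the stretching of the two forming bonds in that mode N2-C5 makes up the largest share, 63%. In the product ring N9 keeps both of its nitrogen neighbours, one by a single and one by a double bond as drawn. Added up over the changing bonds that end at one atom, the Wiberg orders at the reactant end of the path, at the transition state and at the product end come to: N9 (N3-N9 and N9-N2): 3.84, 3.49, 2.96, at the transition state neither lowest nor highest by as much as 0.10.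

For the closure of the ring from the azide group and the alkene carbons the calculation gives a barrier in electronic energy above the separated molecules at ωB97M-V/def2-TZVP//B3LYP-D3(BJ)/def2-SVP in the gas phase that comes to 21.1 kcal/mol.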